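`C[C:4]([CH:3]=[CH2:5])=[CH2:9].O=[N+]([O-])/[CH:2]=[CH:8]/C(F)(F)F`

The question is how high the barrier stands for each of five cycloadditions of one alkene to dienes that differ in the group on C4, and which other quantity changes from member to member along with it.

The methyl member is drawn as `C[C:4]([CH:3]=[CH2:5])=[CH2:9].O=[N+]([O-])/[CH:2]=[CH:8]/C(F)(F)F>>C[C:4]1=[CH:3][CH2:5][C@H:2]([N+](=O)[O-])[C@@H:8](C(F)(F)F)[CH2:9]1`. The alkene `O=[N+]([O-])/[CH:2]=[CH:8]/C(F)(F)F` carries the nitro group on C2 and the trifluoromethyl group on C8, and each of these two carbons also bears one hydrogen. The diene `[CH2:5]=[CH:3][C:4](=[CH2:9])C` has two methylene ends, C5 and C9, and its methyl group stands on C4, which is bonded to C9 and to C3. C5-C2 and C9-C8 form in every member, and the reacting atoms make a ring of six atoms at the transition state. As drawn, C2-C8 drops to a single bond, C5-C3 drops to a single bond, C4-C9 drops to a single bond, and C3-C4 rises to a double bond.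

What differs sits in one place. The group on C4 stands on an inner carbon of the diene, right next to the reacting end C9, and C4 itself takes no new bond. The alkene is the same in all five. The members fall into three sets by the atom that joins the group to C4. In the methyl member that atom is carbon. In the methoxy member, `C=CC(=C)OC`, it is oxygen. In the chloro member `C=CC(=C)Cl`, the fluoro member `C=CC(=C)F` and the bromo member `C=CC(=C)Br` it is the halogen itself.

The forecaster reasoned that the ranking would depend on how the group on C4 changes the electron richness of the diene. It assumed that the diene would supply electrons to the alkene. A group pushing electron density to C5 and C9 should lower the barrier, and a group draining the diene should raise it. The forecaster judged that the methoxy group would be the strongest lone-pair donor and that its member would have the lowest barrier. The methyl group was expected to donate more weakly with no withdrawing character, and the forecaster reasoned that its member would come next. The forecaster thought that each halogen would combine lone-pair donation with inductive withdrawal. Fluorine should be the best donor of the three, and the forecaster judged that the fluoro member would stand third. Chlorine should donate less well, and the chloro member would come fourth. Bromine should donate least effectively, and the bromo member would come last.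

For the energies that answer this, unless the sentence names something else, read every energy as electronic energy at ωB97M-V/def2-TZVP on geometries from B3LYP-D3(BJ)/def2-SVP in the gas phase and every barrier as measured from the separated molecules. On the barriers of the five members, the blind forecast that the barriers would rise in the order the methoxy member, the methyl member, the fluoro member, the chloro member and the bromo member holds as far as the calculation tells them apart: in rising order of the barrier in electronic energy above the separated molecules at ωB97M-V/def2-TZVP//B3LYP-D3(BJ)/def2-SVP in the gas phase: the methoxy member, 10.2 kcal/mol, and the methyl member, 11.1 kcal/mol, about the same; the bromo member, 12.7 kcal/mol, and the chloro member, 12.7 kcal/mol, and the fluoro member, 13.2 kcal/mol, about the same. Across the five dienes the calculation gives a range of 3.0 kcal/mol between the lowest and the highest value of the barrier in electronic energy above the separated molecules at ωB97M-V/def2-TZVP//B3LYP-D3(BJ)/def2-SVP in the gas phase in the series. A second set of barriers stands beside these, and it comes with a range of 4.5 kcal/mol between the lowest and the highest value of the barrier in electronic energy above the separated molecules at B3LYP-D3(BJ)/def2-SVP in the gas phase in the series.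

Does the reaction energy change from member to member along with the barrier? With the methoxy group on C4 the calculation gives a reaction energy of -55.4 kcal/mol in electronic energy between the separate, relaxed molecules of the two sides at ωB97M-V/def2-TZVP//B3LYP-D3(BJ)/def2-SVP in the gas phase for the methoxy member. The methyl group on C4 comes with a reaction energy of -55.7 kcal/mol in electronic energy between the separate, relaxed molecules of the two sides at ωB97M-V/def2-TZVP//B3LYP-D3(BJ)/def2-SVP in the gas phase for the methyl member. Among the halogens, bromine on C4 brings a reaction energy of -55.2 kcal/mol in electronic energy between the separate, relaxed molecules of the two sides at ωB97M-V/def2-TZVP//B3LYP-D3(BJ)/def2-SVP in the gas phase for the bromo member. Chlorine there brings a reaction energy of -55.1 kcal/mol in electronic energy between the separate, relaxed molecules of the two sides at ωB97M-V/def2-TZVP//B3LYP-D3(BJ)/def2-SVP in the gas phase for the chloro member. Fluorine in the same place brings a reaction energy of -54.2 kcal/mol in electronic energy between the separate, relaxed molecules of the two sides at ωB97M-V/def2-TZVP//B3LYP-D3(BJ)/def2-SVP in the gas phase for the fluoro member.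

How far have the two forming bonds come at the transition state? Charges are IAO charges and bond orders are Wiberg bond orders in the IAO basis, at B3LYP-D3(BJ)/def2-SVP. The transition state is early in all five members. On average the two forming bonds stand at 24% of their change in bond order at the transition state of the methoxy member. Beside that, on average the two forming bonds stand at 30% of their change in bond order at the transition state of the methyl member, and on average the two forming bonds stand at 30% of their change in bond order at the transition state of the fluoro member. With chlorine and bromine on C4, on average the two forming bonds stand at 31% of their change in bond order at the transition state of the chloro member, and on average the two forming bonds stand at 31% of their change in bond order at the transition state of the bromo member.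

How evenly do the two bonds change? In rising order of the synchronicity at the transition state: the methoxy member, 0.48; the fluoro member, 0.76, and the methyl member, 0.77, and the chloro member, 0.78, and the bromo member, 0.80, about the same. A look at the two bonds separately adds one fact: at the transition state of the methoxy member, C5-C2 is less advanced than C9-C8.

Then the charges at the reacting carbons, one atom at a time. In rising order of the charge on C9 at the transition state: the fluoro member, -0.31 e, and the methoxy member, -0.31 e, about the same; the chloro member, -0.27 e, and the bromo member, -0.26 e, and the methyl member, -0.26 e, about the same. The partner atom of C9 in the alkene, C8, carries -0.15 e on C8 at the transition state of the methoxy member, with -0.17 e on C8 at the transition state of the fluoro member and -0.18 e on C8 at the transition state of the methyl member beside it. C2 carries -0.14 e on C2 at the transition state of the methoxy member, with -0.12 e on C2 at the transition state of the fluoro member and -0.11 e on C2 at the transition state of the methyl member beside it.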